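The reactant, `Fc1ccc[c:4]([N:8]=[N+:9]=[N-:5])[n:6]1`, is a pyridine ring with a substituent on each of the two ring carbons bonded to the ring nitrogen N6: an azide group on C4, attached through N8, and a fluorine atom on the other carbon. The product is `Fc1ccc[c:4]2[n:8][n:9][n:5][n:6]12`. The step drawn here, read from left to right, is an azide-tetrazole ring closure. Along the azide chain, N8 is bonded to C4 and to N9, and N9 to the terminal atom N5. As drawn, the reactant has a formal positive charge on N9 and a formal negative charge on N5. N6 has two neighbours in the reactant, C4 and the fluorine-bearing carbon, and no substituent of its own. On the product side, the new bond is N6-N5, between the terminal atom of the azide chain and the ring nitrogen. No bond is drawn as gone. This bond closes a five-membered ring of C4, N8, N9, N5 and N6, fused to the six-membered ring through the atoms C4 and N6. N6 now has three neighbours, and one of them is the fluorine-bearing carbon. The product is drawn with no formal charges. Electronic energies in the gas phase are used throughout; the geometries come from B3LYP-D3(BJ)/def2-SVP and stay the same at both levels; reaction energies are differences between the reactant and the product, each at its lowest located minimum. For this step the calculation gives a reaction energy of 7.9 kcal/mol at M06-2X/def2-TZVP and of 5.7 kcal/mol at ωB97M-V/def2-TZVP, a shift of -2.2 kcal/mol. For this class (401 counted steps), the median shift is -2.4 kcal/mol, with eight of ten between -2.9 kcal/mol and -2.2 kcal/mol; this step is among those counted and lies at the upper end of that span. On a further step of the class, take 2.4 kcal/mol off its reaction energy at M06-2X/def2-TZVP to estimate the one at ωB97M-V/def2-TZVP, allowing 0.5 kcal/mol, as far as that span reaches from the median; what the margin covers is the shift's spread among the counted steps, not the error of either level. On this step: 7.9 kcal/mol less 2.4 kcal/mol gives 5.5 kcal/mol; at ωB97M-V/def2-TZVP the calculation gives 5.7 kcal/mol, 0.2 kcal/mol away, inside the margin.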